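Notes to self on the addition of dihydrogen to the hydroxy ynimine. The forecaster could see the drawn structures, the list of bonds that change, the level and the medium. It could see no energy, no length and no bond order from the calculation. Whatever it said about those was reasoning from the drawings alone.

The drawings, then. The whole step is `O[C:8]#[C:2][N:7]=[CH2:4].[H][H]>>O[CH:8]=[C:2]=[N:7][CH3:4]`. To keep names straight: partner A is `[H][H]`, which bears Ha and Hb, and partner B is `[CH2:4]=[N:7][C:2]#[C:8]O`, which bears C2, C4, N7 and C8. In partner B the atoms C8, C2, N7 and C4 make a chain of four, with the hydroxy group on C8 and a methylene end at C4. Dihydrogen lies across the two ends of that chain. C4-Ha forms, C8-Hb forms, and Hb-Ha breaks. Count the reacting atoms round and they close a ring of six. Inside the chain the multiple bonds move toward C2. C8-C2 is drawn triple at the start and double in the product. N7-C2 rises to a double bond. C4-N7 drops to a single bond. The product is `CN=C=CO`, with a methyl group on nitrogen and the hydroxy group now on a doubly bonded carbon.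

Now the forecast. The forecaster reasoned that six electrons move round a closed ring, and that the step should therefore be thermally allowed. It reasoned further that dihydrogen should be a reluctant partner, since its bond was thought to be strong and to offer no polarity to work with. On that ground a demanding climb was expected. The forecaster argued that the hydroxy group and the nitrogen should ease things. It pictured C8 taking up the proton-like hydrogen and C4 taking up the hydride-like one. That polarisation was expected to bring the climb down against a plain hydrocarbon diene.

On geometry, the forecaster expected a visibly stretched bond between the two hydrogens at the saddle point. It expected the new bond at C8 to be still long there. On position, the forecaster reasoned that the breaking should be some way along, and that the product should come with limited release of energy since the pi system was mistakenly thought to be rearranged and kept, when in fact the addition uses up a pi bond. From this it guessed a transition state in the middle of the path.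

What the calculation gives, geometry before energy. At the saddle point the calculation puts C4-Ha at 1.62 Å and C8-Hb at 1.54 Å and Hb-Ha at 0.95 Å at the transition state. For reference at the two ends, the calculation has Hb-Ha at 0.76 Å at the reactant end of the path, and it has C8-Hb at 1.10 Å at the product end of the path. Before any bond orders, a convention: the bond orders are of Wiberg's kind, in the IAO basis, at B3LYP-D3(BJ)/def2-SVP. The calculation then finds Hb-Ha with a bond order of 0.54 at the transition state, and for the two new bonds the bond order of C4-Ha at the transition state, 0.36, and that of C8-Hb, 0.34, are about the same. For the three of them as a group, on average the three forming and breaking bonds stand at 40% of their change in bond order at the transition state. The chain itself shows C8-C2 with a bond order of 2.12, N7-C2 with a bond order of 1.53 and C4-N7 with a bond order of 1.46. On timing, the path runs in one stage, and along the path C4-Ha and C8-Hb change together. The calculation also gives a synchronicity of 0.93 at the transition state.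

Next the energy, and here the convention for it: the level is ωB97M-V/def2-TZVP//B3LYP-D3(BJ)/def2-SVP in the gas phase and the energies are given in electronic energy, unless something else is named; a barrier is counted from the separated molecules. Across the methods tried, the same saddle point gives a barrier in electronic energy above the separated molecules in the gas phase of 30.3 kcal/mol at B3LYP-D3(BJ)/def2-SVP, 36.7 kcal/mol at M06-2X/def2-TZVP and 34.1 kcal/mol at ωB97M-V/def2-TZVP. The split of the climb into its parts is worth keeping in the notes: the 10.4 kcal/mol of electronic energy to distort partner A, the 32.0 kcal/mol of electronic energy to distort partner B and the electronic interaction energy of -12.1 kcal/mol between them add up to the barrier of 30.3 kcal/mol in electronic energy above the separated molecules at B3LYP-D3(BJ)/def2-SVP in the gas phase. On the frontier orbitals, the gap from the HOMO of partner A to the LUMO of partner B at B3LYP-D3(BJ)/def2-SVP, 10.5 eV, is larger than the gap from the HOMO of partner B to the LUMO of partner A at B3LYP-D3(BJ)/def2-SVP, 8.2 eV.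

Verdicts, item by item. On the height of the climb: the blind forecast of 39.0 kcal/mol for the barrier in electronic energy above the separated molecules at ωB97M-V/def2-TZVP//B3LYP-D3(BJ)/def2-SVP in the gas phase came out 4.9 kcal/mol too high. On the new bond at C8: the blind forecast of 1.55 Å for C8-Hb at the transition state came out 0.01 Å too long, which counts as a hit. On the bond between the two hydrogens: the forecast of 1.05 Å for Hb-Ha came out 0.10 Å too long, which counts as a hit. On where the saddle point sits along the path: the blind forecast that the transition state would be central holds: this is a central transition state.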